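`CS[C:5](=[S:4])[O:1][C:3](C)(C)[CH2:9]c1ccco1`

A: The bonds change in a ring of six atoms at the saddle point of this step, made up of S4, C5, O1, C3, C9 and H9: `CS[C:5](=[S:4])[O:1][C:3](C)(C)[CH2:9]c1ccco1>>CS[C:5]([SH:4])=[O:1].C[C:3](C)=[CH:9]c1ccco1`.

B: Read the structures for me. What sits where?

A: C5 carries the methylthio group, O1 and a double bond to S4. O1 joins C5 to C3, which bears two methyl groups. C9 stands next to C3 and carries H9 and the furan ring.

B: And what must change on the way across?

A: H9-S4 forms. H9-C9 breaks, and C3-O1 breaks. C9-C3 rises to a double bond, O1-C5 rises to a double bond, and C5-S4 drops to a single bond. Two product molecules result: S4 bears the former H9 in one, and C9-C3 stands in the other.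

A: The step drawn here, read from left to right, is a Chugaev elimination.

B: Where were the structures found?

A: The saddle point and the minima on both sides were optimised at B3LYP-D3(BJ)/def2-SVP, and every other level here is a single point on those geometries.

B: Then two questions stand open. How high is the barrier, and how far does its value differ from level to level?

A: What follows is electronic energy at B3LYP-D3(BJ)/def2-SVP in the gas phase, with each barrier counted from the reactant at its lowest located minimum, wherever nothing else is named. The step has a barrier that comes to 30.9 kcal/mol in electronic energy above the reactant at its lowest located minimum at B3LYP-D3(BJ)/def2-SVP in the gas phase.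

B: And the two sides of the step?

A: Between them stands a reaction energy of 11.1 kcal/mol in electronic energy between the separate, relaxed molecules of the two sides at B3LYP-D3(BJ)/def2-SVP in the gas phase.

B: Now B3LYP-D3(BJ)/6-31G(d). What comes out there?

A: On those same geometries the calculation yields a barrier that comes to 31.4 kcal/mol in electronic energy above the reactant at its lowest located minimum at B3LYP-D3(BJ)/6-31G(d)//B3LYP-D3(BJ)/def2-SVP in the gas phase. For the two sides it yields a reaction energy of 13.5 kcal/mol in electronic energy between the separate, relaxed molecules of the two sides at B3LYP-D3(BJ)/6-31G(d)//B3LYP-D3(BJ)/def2-SVP in the gas phase.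

B: And the shift against the geometry's own level?

A: Set against B3LYP-D3(BJ)/def2-SVP, B3LYP-D3(BJ)/6-31G(d)//B3LYP-D3(BJ)/def2-SVP moves the barrier, counted from the reactant at its lowest located minimum, by 0.5 kcal/mol: the two values count as about the same; both barriers are in electronic energy in the gas phase.

B: Then ωB97M-V/def2-TZVP. What are its values?

A: Here the calculation gives a barrier that comes to 36.6 kcal/mol in electronic energy above the reactant at its lowest located minimum at ωB97M-V/def2-TZVP//B3LYP-D3(BJ)/def2-SVP in the gas phase. The two sides stand apart by a reaction energy of 11.4 kcal/mol in electronic energy between the separate, relaxed molecules of the two sides at ωB97M-V/def2-TZVP//B3LYP-D3(BJ)/def2-SVP in the gas phase.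

B: And its shift?

A: Set against B3LYP-D3(BJ)/def2-SVP, ωB97M-V/def2-TZVP//B3LYP-D3(BJ)/def2-SVP raises the barrier, counted from the reactant at its lowest located minimum, by 5.7 kcal/mol; both barriers are in electronic energy in the gas phase.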